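When a calculation offers several numbers for one saddle point, which of them is the barrier of this step?

Let us start from the structures: `CC[S@:2](=O)CC#N.C[C:1](=[O:4])[O:9][OH:7]>>CC[S@:2](=O)(CC#N)=[O:7].C[C:1]([OH:4])=[O:9]`. S2 already carries one oxygen, an ethyl group and a methylene that bears the cyano group. In the peracid, O7 is bonded to O9 and to H7, and O9 is bonded to C1, which also carries O4 and a methyl group. As drawn, two bonds form and two break. S2-O7 forms, O7-O9 breaks, O7-H7 breaks and H7-O4 forms. C1-O4 drops to a single bond, and O9-C1 rises to a double bond.

As drawn, from left to right, this step is an oxidation of a sulfoxide to a sulfone by a peracid. The barrier is computed for the neutral sulfoxide and the neutral peracid in the gas phase, so it gives no rate, and this step alone does not show how a sulfoxide compares with its sulfide.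

How high does the saddle point stand? What becomes of that height as one kind of energy gives way to the next? And from which zero is it counted?

We need a common ground for the numbers: what follows is electronic energy at ωB97M-V/def2-TZVP on geometries from B3LYP-D3(BJ)/def2-SVP in the gas phase wherever nothing else is named, with each barrier counted from the separated molecules. On that ground, the calculation finds a barrier above the separated molecules, in electronic energy at ωB97M-V/def2-TZVP//B3LYP-D3(BJ)/def2-SVP in the gas phase that comes to 20.0 kcal/mol.

Zero-point energy is the vibrational energy that a molecule keeps even in its lowest state. With this term included, the saddle point stands at a barrier above the separated molecules, in electronic energy with zero-point energy at ωB97M-V/def2-TZVP//B3LYP-D3(BJ)/def2-SVP in the gas phase that comes to 19.7 kcal/mol. The next kind of energy brings a barrier above the separated molecules, in enthalpy at ωB97M-V/def2-TZVP//B3LYP-D3(BJ)/def2-SVP in the gas phase that comes to 19.8 kcal/mol. Free energy comes next, as a barrier above the separated molecules, in free energy (harmonic, 1 atm) at ωB97M-V/def2-TZVP//B3LYP-D3(BJ)/def2-SVP in the gas phase that comes to 30.2 kcal/mol. A different treatment of the low modes leads to a barrier above the separated molecules, in free energy (low modes after Grimme, 1 atm) at ωB97M-V/def2-TZVP//B3LYP-D3(BJ)/def2-SVP in the gas phase that comes to 32.0 kcal/mol. Returning to the harmonic treatment and changing the standard state gives a barrier above the separated molecules, in free energy (harmonic, 1 M) at ωB97M-V/def2-TZVP//B3LYP-D3(BJ)/def2-SVP in the gas phase that comes to 28.3 kcal/mol. With both changes in place, the calculation has a barrier above the separated molecules, in free energy (low modes after Grimme, 1 M) at ωB97M-V/def2-TZVP//B3LYP-D3(BJ)/def2-SVP in the gas phase that comes to 30.1 kcal/mol.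

Where else can the count begin? The two partners also form a complex, and that offers a second zero. Counted from the complex of the two partners the barrier in electronic energy at B3LYP-D3(BJ)/def2-SVP in the gas phase is 6.0 kcal/mol higher than counted from the separated molecules. One caution: in a basis of this size each partner borrows the other's basis functions once the two are close, which lowers the complex and the transition state by a few kcal/mol against the separated molecules (basis-set superposition). This complex is the minimum at the reactant end of the path. Taken as the zero, it carries a barrier above the complex of the two partners, in electronic energy at ωB97M-V/def2-TZVP//B3LYP-D3(BJ)/def2-SVP in the gas phase that comes to 23.7 kcal/mol.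

And where does the step lead? The path ends with a -77.7 kcal/mol reaction energy between the minima at the two ends of the path, in electronic energy at ωB97M-V/def2-TZVP//B3LYP-D3(BJ)/def2-SVP in the gas phase. The calculation also has a -64.2 kcal/mol reaction energy between the minima at the two ends of the path, in electronic energy at B3LYP-D3(BJ)/def2-SVP in the gas phase.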